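In `CCO[CH:1]1[CH:5]=[CH:2][CH:7]=[CH:4]1` the ethoxy group sits on C1, the one saturated carbon of a five-membered ring, and C1 also carries H1. Its ring neighbours are C5 and C4, the two ends of the diene that runs C5, C2, C7, C4. In the step `CCO[C@H:1]1[CH:5]=[CH:2][CH:7]=[CH:4]1>>CCO[C:1]1=[CH:5][CH:2]=[CH:7][CH2:4]1`, H1-C1 breaks and H1-C4 forms. C1-C5 rises to a double bond, as does C2-C7. C5-C2 drops to a single bond, as does C7-C4. In the product `CCO[C:1]1=[CH:5][CH:2]=[CH:7][CH2:4]1` the oxygen therefore stands on a doubly bonded carbon at one end of the diene, and C4 is the saturated position. No bond to the ethoxy group changes.

From these structures the forecaster pictured the hydrogen bridging its origin and its terminus at the saddle point, with the remaining ring electrons shared over the five carbons. It reasoned that the ring keeps the two carbons close, so that the shift should need only a moderate climb. The forecaster thought that the oxygen on the carbon giving up the hydrogen should stabilise the delocalised ring somewhat, and that the climb would therefore lie a little under that of the unsubstituted ring. For the reaction energy, the forecaster argued that the oxygen lone pair would conjugate with the whole diene in the product only, so that energy should be released in moderate amount.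

A convention is needed for what comes next: unless something else is named, an energy here is an electronic energy at ωB97M-V/def2-TZVP on geometries from B3LYP-D3(BJ)/def2-SVP in the gas phase, and a barrier is counted from the reactant at its lowest located minimum. For this saddle point the calculation gives a 23.3 kcal/mol barrier in electronic energy above the reactant at its lowest located minimum at ωB97M-V/def2-TZVP//B3LYP-D3(BJ)/def2-SVP in the gas phase. The blind forecast of 25.0 kcal/mol for the barrier in electronic energy above the reactant at its lowest located minimum at ωB97M-V/def2-TZVP//B3LYP-D3(BJ)/def2-SVP in the gas phase was 1.7 kcal/mol too high, which counts as a hit. On the energy balance of the two sides, the blind forecast of -6.0 kcal/mol for the reaction energy in electronic energy between the separate, relaxed molecules of the two sides at ωB97M-V/def2-TZVP//B3LYP-D3(BJ)/def2-SVP in the gas phase was 4.7 kcal/mol too high.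

The same saddle point can be counted from another starting point. Taken from the end of the path itself, the result is a 21.9 kcal/mol barrier in electronic energy above the minimum at the reactant end of the path at ωB97M-V/def2-TZVP//B3LYP-D3(BJ)/def2-SVP in the gas phase.

Next, the level of theory on fixed geometries: the barrier in electronic energy above the reactant at its lowest located minimum in the gas phase, always with the saddle point and the minima on both sides as optimised at B3LYP-D3(BJ)/def2-SVP, comes to 21.8 kcal/mol at B3LYP-D3(BJ)/def2-SVP, 24.8 kcal/mol at B3LYP-D3(BJ)/6-31G(d), 23.1 kcal/mol at M06-2X/6-31G(d), 18.8 kcal/mol at PBE0-D3(BJ)/def2-SVP and 23.3 kcal/mol at ωB97M-V/def2-TZVP. Against the level of the geometry, in electronic energy in the gas phase, the change from B3LYP-D3(BJ)/def2-SVP to B3LYP-D3(BJ)/6-31G(d)//B3LYP-D3(BJ)/def2-SVP raises the barrier, counted from the reactant at its lowest located minimum, by 3.0 kcal/mol. With another functional, in electronic energy in the gas phase, the change from B3LYP-D3(BJ)/def2-SVP to M06-2X/6-31G(d)//B3LYP-D3(BJ)/def2-SVP raises the barrier, counted from the reactant at its lowest located minimum, by 1.2 kcal/mol. In the third case, in electronic energy in the gas phase, the change from B3LYP-D3(BJ)/def2-SVP to PBE0-D3(BJ)/def2-SVP//B3LYP-D3(BJ)/def2-SVP lowers the barrier, counted from the reactant at its lowest located minimum, by 3.1 kcal/mol.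

The continuum models come at the end. For toluene, going from the gas phase to a conductor-like polarizable continuum model of toluene at B3LYP-D3(BJ)/def2-SVP, in electronic energy, moves the barrier, counted from the reactant at its lowest located minimum, by 0.2 kcal/mol, which counts as about the same, and going from the gas phase to the SMD (solvation model based on density) continuum model of toluene at B3LYP-D3(BJ)/def2-SVP, in electronic energy, moves the barrier, counted from the reactant at its lowest located minimum, by 0.6 kcal/mol, which counts as about the same. For acetonitrile, going from the gas phase to a conductor-like polarizable continuum model of acetonitrile at B3LYP-D3(BJ)/def2-SVP, in electronic energy, moves the barrier, counted from the reactant at its lowest located minimum, by 0.4 kcal/mol, which counts as about the same, and going from the gas phase to the SMD (solvation model based on density) continuum model of acetonitrile at B3LYP-D3(BJ)/def2-SVP, in electronic energy, lowers the barrier, counted from the reactant at its lowest located minimum, by 1.1 kcal/mol.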